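`N#[C:3][O:1]C[C:2](O)=[O:7]`

Which bonds must be made and broken among C2, C3, O1 and O7 in `N#[C:3][O:1]C[C:2](O)=[O:7]>>N#[C:3][O:7][C:2]1(O)C[O:1]1`, and how high is the barrier of this step? Two carbon-oxygen bonds form, a carbon-oxygen bond breaks and a carbon-oxygen double bond becomes a single bond: this pattern the step shares with the other members of its class, steps that start from one molecule, all from two public data sets, all recomputed alike. The class takes in which changing bonds share an atom and leaves out all else in a structure; in size the members go up to 10 non-hydrogen atoms.

The reactant is an open-chain carboxylic acid with no ring and no formal charge. Its carboxyl carbon C2 bears a hydroxyl group and the doubly bonded O7, and it is joined to a methylene carbon. That methylene carbon carries O1, whose other neighbour is C3, the carbon of the cyano group. C3 is bonded to O1 on one side and by a triple bond to the nitrogen on the other. Along the chain, only the methylene carbon separates O1 from C2, and O7 is bonded to C2 alone.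

C2-O1 forms between that oxygen and the carboxyl carbon. O1-C3 breaks, and the cyano group leaves O1. C3-O7 forms, and the cyano group is now attached to O7. C2-O7 drops to a single bond. At the saddle point the reacting atoms C2, O1, C3 and O7 form a ring of four atoms.

The product holds a new three-membered ring of C2, O1 and the methylene carbon. Outside this ring C2 bears the hydroxyl group and O7, and O7 carries the cyano group.

Barriers from the minimum at the reactant end of the path, in electronic energy, in the gas phase, on geometries optimised at B3LYP-D3(BJ)/def2-SVP. Between M06-2X/def2-TZVP and ωB97M-V/def2-TZVP this step's barrier moves by -2.9 kcal/mol: from 82.5 kcal/mol to 79.6 kcal/mol. Its class, 72 steps computed alike, has a median of -3.0 kcal/mol for that change, with eight of ten from -3.9 kcal/mol to -2.4 kcal/mol: this step lies inside that span. Take the barrier at M06-2X/def2-TZVP of a next step computed alike and add the median of its class; the barrier at ωB97M-V/def2-TZVP should lie within 0.9 kcal/mol of that: in the class itself that held for eight of ten or more of the steps. For this step the sum of 82.5 kcal/mol and the median is 79.5 kcal/mol; the barrier at ωB97M-V/def2-TZVP is 79.6 kcal/mol, 0.1 kcal/mol away, within the allowance; without the median the distance is 2.9 kcal/mol. This step is itself among the 72 steps counted.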